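Look at the reactant, `CC(=C=O)[C@H]1C[C@@H]1C`, and at the product, `CC1=CC[C@H](C)C1=O`. On seeing them, the forecaster thought of a ring expansion, in which a three-membered ring would give place to a five-membered one.

Let us read the structures ourselves. Here is the reaction with its labels: `C[C:3](=[C:7]=O)[C@H:1]1C[C@@H:9]1C>>C[C:3]1=[CH:1]C[C@H:9](C)[C:7]1=O`. In the reactant C1 and C9 both belong to the three-membered ring, and C9 bears a methyl group. C1 is bonded to C3, which bears a methyl group of its own and is doubly bonded to C7. C7 is in turn doubly bonded to oxygen. Which bonds change? C9-C1 breaks. C9-C7 forms. C7-C3 drops to a single bond, and C3-C1 rises to a double bond. In the product C7 is a ring carbonyl carbon that stands between C3 and C9. The four reacting atoms C1, C3, C7 and C9 form a ring of four at the transition state.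

What did the forecaster make of the barrier? The forecaster reasoned that its height would be governed by the cost of stretching C9-C1 before the new bond gives anything back. It reasoned that C1 would be stabilised in an allyl-like fashion by the neighbouring unsaturated carbons. It thought that the methyl group on C9 would steady whatever radical or cationic character develops there. The forecaster judged C7 to be electrophilic and expected it to accept C9 readily. The forecaster concluded that the barrier should be one that heating could overcome.

And the geometry? The forecaster expected C9-C1 to be stretched a good deal but not wholly parted at the transition state. It thought that C9-C7 would still be long, since C9 would have some distance to cover to reach C7. The forecaster judged both changes to be partial and of like extent, and it argued that a strong release of energy should speak against a late structure. Its guess for the position was therefore expected to be central.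

Now to the calculation, geometry before energies. At the saddle point it gives 2.00 Å for C9-C1 and 2.17 Å for C9-C7 at the transition state. What do bond orders mean here? A word on definitions: charges are IAO charges and bond orders are Wiberg bond orders in the IAO basis, at B3LYP-D3(BJ)/def2-SVP on the data set's geometries. The calculation gives a C9-C1 bond order of 0.48 at the transition state and a C9-C7 bond order of 0.34. The two bonds that only shift in order show a C7-C3 bond order of 1.48 and a C3-C1 bond order of 1.21. On the shares of change: C9-C1 stands at 50% of its change in bond order, and C9-C7 stands at 35% of its change in bond order. For the pair, the two forming and breaking bonds have made 43% of their change in bond order on average.

How high is the saddle point? A convention is needed: what follows is electronic energy at B3LYP-D3/TZVP in the gas phase wherever nothing else is named, with each barrier counted from the reactant as the data set optimised it on its own. Bond orders and charges are ours, at B3LYP-D3(BJ)/def2-SVP on the geometries of the RGD1 data set; the energies are that set's own, at B3LYP-D3/TZVP; the set assigned the saddle point to this reaction with a trained classifier, and it reports no path followed from it at a DFT level. The data set lists this step in the opposite direction: the side told here as the reactant is the one that it lists as the product, and the barrier told here is counted from the data set's own energies of the saddle point and of that side. For the climb the calculation gives a barrier in electronic energy at B3LYP-D3/TZVP in the gas phase (above the reactant as the data set optimised it on its own) that comes to 48.2 kcal/mol. Between the two sides it gives a reaction energy of -35.3 kcal/mol in electronic energy at B3LYP-D3/TZVP in the gas phase (between the molecules of the two sides, each as the data set optimised it on its own). For the way back it gives a reverse barrier in electronic energy at B3LYP-D3/TZVP in the gas phase (above the product as the data set optimised it on its own) that comes to 83.5 kcal/mol.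

You can now go through the items one by one. On the barrier: the blind forecast of 28.0 kcal/mol for the barrier in electronic energy at B3LYP-D3/TZVP in the gas phase (above the reactant as the data set optimised it on its own) lies 20.2 kcal/mol under the calculated value. On the breaking bond: the blind forecast of 2.15 Å for C9-C1 at the transition state is 0.15 Å longer than the calculated value and counts as a hit. On the forming bond: the forecast of 2.45 Å for C9-C7 is 0.28 Å longer than the calculated value. On the position of the saddle point: the blind forecast that the transition state would be central holds: the saddle point is central.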